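`CC[C:6](C)=[N+:5]=[N-:9].C[C:7]#[CH:2]>>CC[C@@:6]1(C)[N:5]=[N:9][C:7](C)=[CH:2]1`

`CC[C:6](C)=[N+:5]=[N-:9].c1csc([C:7]#[CH:2])c1>>CC[C@:6]1(C)[N:5]=[N:9][C:7](c2cccs2)=[CH:2]1`

As drawn, from left to right, either reaction is a 1,3-dipolar cycloaddition of a diazo compound to an alkyne.

The single change between the two structures is the group on C7 of the alkyne: a methyl group in the methyl member, a 2-thienyl group in the 2-thienyl member. The 2-thienyl group is a five-membered ring of four carbons and one sulfur, bonded to C7 through the ring carbon next to sulfur. In each alkyne, C7 is triply bonded to the terminal carbon C2, which carries one hydrogen. The diazo compound is the same in both members: C6 bears a methyl and an ethyl group and is double-bonded to N5, the central nitrogen with the formal positive charge, and N5 is double-bonded to the terminal N9, with the formal negative charge. In both members two bonds form, C6-C2 and N9-C7, and no bond breaks outright. C6-N5 drops to a single bond, and C2-C7 drops to a double bond. The changed group sits directly on a reacting atom: C7 is one end of the new bond N9-C7. Each product is a neutral five-membered ring of C6, N5, N9, C7 and C2, with N5 double-bonded to N9 and C7 double-bonded to C2. Its C6 carries the methyl and ethyl groups, and its C7 carries the group that names the member.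

No structure is optimised anew for either level: the geometries are those of B3LYP-D3(BJ)/def2-SVP; gaps of 1.0 kcal/mol or less are left uncalled; the two barriers have one kind of zero: the separated molecules; electronic energy and the gas phase hold for every barrier here. At B3LYP-D3(BJ)/def2-SVP the calculation gives 10.3 kcal/mol for the methyl member and 6.9 kcal/mol for the 2-thienyl member, a gap of 3.4 kcal/mol with the 2-thienyl member as the lower. The barriers at ωB97M-V/def2-TZVP are 13.4 kcal/mol for the methyl member and 10.4 kcal/mol for the 2-thienyl member; between the two lies a gap of 3.0 kcal/mol, the 2-thienyl member being the lower. The change from B3LYP-D3(BJ)/def2-SVP to ωB97M-V/def2-TZVP moves the methyl member's barrier by +3.1 kcal/mol and the 2-thienyl member's by +3.5 kcal/mol; the gap between the two, counted as the 2-thienyl member's barrier less the methyl member's, changes from -3.4 kcal/mol to -3.0 kcal/mol, by 0.4 kcal/mol. Among 327 counted pairs that 313 reactions of the class form, 3.5 kcal/mol is the median size of a barrier's move and 0.4 kcal/mol that of a gap's; eight of ten gaps move by 1.1 kcal/mol or less; of the 226 pairs whose gap is called at B3LYP-D3(BJ)/def2-SVP, the order is kept at ωB97M-V/def2-TZVP by 209, turned round by 4 and too close to call for 13; this pair is one of those counted. With a further pair of the class in view, the estimate of the gap at ωB97M-V/def2-TZVP is the gap at B3LYP-D3(BJ)/def2-SVP, to within 1.1 kcal/mol in eight cases of ten; the barriers themselves move at least twice as far: 3.5 kcal/mol in the median against 0.4 kcal/mol; the 1.1 kcal/mol comes from the spread of the gaps' moves and holds nothing of the error of either level. Here the gap moves by 0.4 kcal/mol and so lies within the 1.1 kcal/mol that eight of ten keep; and the order stands: the lower barrier is the 2-thienyl member's at B3LYP-D3(BJ)/def2-SVP and at ωB97M-V/def2-TZVP.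

How often such an estimate holds was counted on some computed cases of the class; for further cases it may hold less often.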